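`[CH3:9][OH:5].FC(F)[C:2](c1cccc(C(F)(F)F)c1)=[O:3]>>[CH2:9]=[O:5].FC(F)[C@H:2](c1cccc(C(F)(F)F)c1)[OH:3]`

`[CH3:9][OH:5].FC(F)[C:2](c1ccccn1)=[O:3]>>[CH2:9]=[O:5].FC(F)[C@@H:2](c1ccccn1)[OH:3]`

The two reactions drawn here belong to one class: read from left to right, each is an uncatalysed transfer of two hydrogens from an alcohol to a carbonyl group.

Same in both: the alcohol partner is methanol, with C9 carrying H9 and O5 carrying H5. The carbonyl partner is a ketone in both, C2 double-bonded to O3, and C2 also bears a difluoromethyl group. The bond changes are identical too. H9 leaves C9 and lands on C2, so H9-C9 breaks and H9-C2 forms. H5 leaves O5 and lands on O3, so O5-H5 breaks and H5-O3 forms. C9-O5 rises to a double bond, and C2-O3 drops to a single bond.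

The one thing changed is the ring on C2, so the varied group sits directly on an atom that gains a bond. In the 3-(trifluoromethyl)phenyl member it's a phenyl ring with a trifluoromethyl group at the meta position, two ring bonds away from the ring carbon attached to C2. In the 2-pyridyl member it's a six-membered ring with one nitrogen, and that nitrogen is bonded directly to the ring carbon attached to C2. No ring atom is among the reacting atoms.

Products: one is formaldehyde, the same in both members, made of C9, O5 and the two hydrogens left on C9. The other is a secondary alcohol: C2 now holds the former H9, the difluoromethyl group, the ring and O3, with the former H5 on O3.

A gap is called only where it is larger than 1.0 kcal/mol; a barrier means, for both members, the height above the separated molecules; each structure is optimised at B3LYP-D3(BJ)/def2-SVP, and the harmonic frequencies are computed on it at the same level; every barrier below is computed at B3LYP-D3(BJ)/def2-SVP in the gas phase; a free energy here means 298.15 K and an ideal gas at 1 atm for every molecule; at the saddle point the two molecules move as one: of two molecules' translation and rotation only one molecule's is left, and the free energy counts that loss where the electronic energy does not.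

In electronic energy the calculation gives 21.4 kcal/mol for the 3-(trifluoromethyl)phenyl member and 21.1 kcal/mol for the 2-pyridyl member; with 0.3 kcal/mol between the two, the barriers are too close to call.

In free energy, the 3-(trifluoromethyl)phenyl member has a barrier of 31.0 kcal/mol and the 2-pyridyl member one of 29.6 kcal/mol: the 2-pyridyl member has the lower one, by 1.4 kcal/mol.

Going from electronic energy to free energy, the barrier of the 3-(trifluoromethyl)phenyl member moves by +9.6 kcal/mol, that of the 2-pyridyl member by +8.5 kcal/mol; the gap, the 2-pyridyl member's barrier less the 3-(trifluoromethyl)phenyl member's, goes from -0.3 kcal/mol to -1.4 kcal/mol: a move of 1.1 kcal/mol.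

Taking the counted pairs of the class together, 250 pairs of 226 reactions, by size, the median move is 9.8 kcal/mol for a barrier and 0.5 kcal/mol for a gap, and eight gaps of ten move by 0.9 kcal/mol or less; where the gap is called in electronic energy, in 136 pairs, the order holds in free energy in 110, turns in none and is too close to call in 26; this pair is among those counted.

For a further pair of this class, carry the gap over from electronic energy to free energy unchanged and allow 0.9 kcal/mol, which covers eight cases of ten; a single barrier is another matter: its median move, 9.8 kcal/mol, is at least twice the gap's, 0.5 kcal/mol; none of these numbers says how accurate the harmonic treatment is.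

Worked on this pair: a move of 1.1 kcal/mol, beyond the 0.9 kcal/mol that eight of ten keep; and an order that cannot be called in electronic energy is called in free energy: the lower barrier is the 2-pyridyl member's.

How often such an estimate holds was counted on some computed cases of the class; for further cases it may hold less often.

Outside that comparison, on the same geometries, the more reliable ωB97M-V/def2-TZVP gives electronic barriers of 30.6 kcal/mol for the 3-(trifluoromethyl)phenyl member and 30.2 kcal/mol for the 2-pyridyl member.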